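`C/[C:1](=[N:4]\C1CC1)[N-:3][N+:2]#[C:5]c1ccc(Cl)cc1`

Look at one position with me today: the group on C5. Twelve groups are tried there: 4-chlorophenyl, 3-nitrophenyl, 4-bromophenyl, 3,5-difluorophenyl, 4-fluorophenyl, 4-nitrophenyl, 3-chlorophenyl, 3-fluorophenyl, tert-butyl, pentafluorophenyl, 2-fluorophenyl and 2-chlorophenyl. Everything else in the molecule stays as it is.

Here is the 4-chlorophenyl member, drawn with its labels: `C/[C:1](=[N:4]\C1CC1)[N-:3][N+:2]#[C:5]c1ccc(Cl)cc1>>C[c:1]1[n:4](C2CC2)[c:5](-c2ccc(Cl)cc2)[n:2][n:3]1`. Walk along the reactant with me. C5 is triply bonded to N2, which carries a positive charge. N2 is joined to N3, which carries a negative charge. N3 is joined to C1, which bears a methyl group and is double-bonded to N4, and N4 bears the cyclopropyl group. That gives you an open chain of five atoms, C5, N2, N3, C1, N4, and its two ends are the atoms to watch.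

What has to happen? The end atoms join. C5-N4 forms, and no bond breaks. Look at the product, `C[c:1]1[n:3][n:2][c:5](-c2ccc(Cl)cc2)[n:4]1C1CC1`: it holds a five-membered ring of two carbons and three nitrogens, and the formal charges of the reactant are gone. Along the way the bonds inside the chain change as well. N3-C1 gains double-bond character and C1-N4 drops to a single bond, while C5-N2, triple in the reactant, ends up as a ring bond. All twelve members share this one ring closure.

So what differs? Only the group on C5, and C5 is one of the two atoms that join. The variation therefore sits directly on a reacting atom. Now sort the members by their drawings, and you will see five groups.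

Eleven of the twelve carry a benzene ring on C5. Name the ring carbons by where they stand relative to the carbon bound to C5: the neighbouring carbon, the carbon one step along, and the carbon opposite. The 2-fluorophenyl and 2-chlorophenyl members carry a halogen on a neighbouring carbon. The 3-nitrophenyl, 3-chlorophenyl and 3-fluorophenyl members carry their group one step along, and the 3,5-difluorophenyl member has a fluorine at both such places. The 4-chlorophenyl, 4-bromophenyl, 4-fluorophenyl and 4-nitrophenyl members carry their group on the opposite carbon. The pentafluorophenyl member, `C/[C:1](=[N:4]\C1CC1)[N-:3][N+:2]#[C:5]c1c(F)c(F)c(F)c(F)c1F`, has a fluorine on every ring carbon that is free. The last member has no ring on C5 at all, and you can see its tert-butyl group in `C/C(=N\C1CC1)[N-][N+]#CC(C)(C)C`.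

Two questions, then. How high is the climb to the transition state for each of these? And does the place of the group on the ring make a difference to that climb?

We need the convention for the energies now: energies are given in electronic energy at ωB97M-V/def2-TZVP//B3LYP-D3(BJ)/def2-SVP in the gas phase and a barrier is counted from the reactant at its lowest located minimum, unless something else is named.

Let us go through the members in pairs. Begin with one group on the opposite carbon and one on the carbon one step along: the barrier in electronic energy above the reactant at its lowest located minimum at ωB97M-V/def2-TZVP//B3LYP-D3(BJ)/def2-SVP in the gas phase for the 4-chlorophenyl member, 4.2 kcal/mol, and that for the 3-nitrophenyl member, 3.9 kcal/mol, are about the same. The next pair brings a bromine and two fluorines: the barrier in electronic energy above the reactant at its lowest located minimum at ωB97M-V/def2-TZVP//B3LYP-D3(BJ)/def2-SVP in the gas phase for the 4-bromophenyl member, 4.3 kcal/mol, and that for the 3,5-difluorophenyl member, 4.2 kcal/mol, are about the same. Stay on the opposite carbon for a moment: the barrier in electronic energy above the reactant at its lowest located minimum at ωB97M-V/def2-TZVP//B3LYP-D3(BJ)/def2-SVP in the gas phase for the 4-fluorophenyl member, 4.2 kcal/mol, and that for the 4-nitrophenyl member, 4.1 kcal/mol, are about the same. Then take a chlorine and a fluorine at the same place, one step along: the barrier in electronic energy above the reactant at its lowest located minimum at ωB97M-V/def2-TZVP//B3LYP-D3(BJ)/def2-SVP in the gas phase for the 3-chlorophenyl member, 4.0 kcal/mol, and that for the 3-fluorophenyl member, 4.2 kcal/mol, are about the same. What about the two members whose drawings stand apart from the rest? Here the barrier in electronic energy above the reactant at its lowest located minimum at ωB97M-V/def2-TZVP//B3LYP-D3(BJ)/def2-SVP in the gas phase for the tert-butyl member, 2.8 kcal/mol, and that for the pentafluorophenyl member, 3.3 kcal/mol, are about the same. Finally, the two halogens on a neighbouring carbon: the barrier in electronic energy above the reactant at its lowest located minimum at ωB97M-V/def2-TZVP//B3LYP-D3(BJ)/def2-SVP in the gas phase for the 2-fluorophenyl member, 4.4 kcal/mol, and that for the 2-chlorophenyl member, 4.8 kcal/mol, are about the same. Over the whole set, the calculation finds a range of 2.0 kcal/mol between the lowest and the highest value of the barrier in electronic energy above the reactant at its lowest located minimum at ωB97M-V/def2-TZVP//B3LYP-D3(BJ)/def2-SVP in the gas phase in the series.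

Which other quantity changes from member to member along with the barrier? Keep four members in view, one from each of four of your groups, and ask about the reaction energy. The calculation gives a reaction energy of -58.7 kcal/mol in electronic energy between the reactant and the product, each at its lowest located minimum at ωB97M-V/def2-TZVP//B3LYP-D3(BJ)/def2-SVP in the gas phase for the tert-butyl member. Next comes a reaction energy of -66.1 kcal/mol in electronic energy between the reactant and the product, each at its lowest located minimum at ωB97M-V/def2-TZVP//B3LYP-D3(BJ)/def2-SVP in the gas phase for the pentafluorophenyl member. Beside it stands a reaction energy of -62.6 kcal/mol in electronic energy between the reactant and the product, each at its lowest located minimum at ωB97M-V/def2-TZVP//B3LYP-D3(BJ)/def2-SVP in the gas phase for the 4-chlorophenyl member. The fourth is a reaction energy of -62.9 kcal/mol in electronic energy between the reactant and the product, each at its lowest located minimum at ωB97M-V/def2-TZVP//B3LYP-D3(BJ)/def2-SVP in the gas phase for the 2-chlorophenyl member.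

Now turn to the new bond itself, and to how far it has come at the saddle point. You need one definition here: the bond orders are of Wiberg's kind, in the IAO basis, at B3LYP-D3(BJ)/def2-SVP. As for the place of the saddle point on the path, the transition state is early in all twelve members.

Take the same four once more. The optimised structure has C5-N4 at 2.47 Å at the transition state of the tert-butyl member, and C5-N4 has made 12% of its change in bond order. Go on to the next one: it shows C5-N4 at 2.49 Å at the transition state of the pentafluorophenyl member, and C5-N4 has made 11% of its change in bond order. The third has C5-N4 at 2.44 Å at the transition state of the 4-chlorophenyl member, and C5-N4 has made 13% of its change in bond order. The fourth shows C5-N4 at 2.41 Å at the transition state of the 2-chlorophenyl member, and C5-N4 has made 14% of its change in bond order.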